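The bonds at stake in `C/[C:2](=[CH:9]/[C:5](c1ccncc1)=[O:8])[O:6][CH:1]=O>>C[C:2](/[CH:9]=[C:5](/c1ccncc1)[O:8][CH:1]=O)=[O:6]` are these: O8-C1 forms and O6-C1 breaks. The reactant is an enol formate. Its chain runs from C2 through C9 to C5. C2 carries a methyl group and the ester oxygen O6 and is joined by a double bond to C9, which bears one hydrogen. C5 is a ketone carbon: it carries the carbonyl oxygen O8 and a pyridine ring, bonded through the ring carbon opposite the ring nitrogen. The formyl carbon C1 is bonded to O6 and bears one hydrogen and its own doubly bonded oxygen. In the reaction this formyl group moves from one oxygen of the chain to the other. C2-O6 rises to a double bond and O8-C5 drops to a single bond. C5-C9 rises to a double bond and C9-C2 drops to a single bond. The product is an enol formate at the other end of the chain: C2 now bears the methyl group and the carbonyl oxygen O6, and C5 bears the pyridine ring and the formate oxygen O8.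

35 reactions that we have computed ourselves make up a card (the numbers of one class's reactions, counted together) of this reaction's class: each is, as drawn, a 1,5-shift of an acyl group between the two oxygens of an enol ester of a 1,3-dicarbonyl compound; they all start from an enol formate, acetate or other ester formed at the acetyl group of a 1,3-diketone, or an enol acetate formed at the formyl group of a 3-oxoaldehyde; they have 14 to 23 non-hydrogen atoms in all. Energies are electronic energies at ωB97M-V/def2-TZVP//B3LYP-D3(BJ)/def2-SVP in the gas phase; a barrier counts from the minimum at the reactant end of the path. On the card the middle eight tenths of the barriers run from 12.4 kcal/mol to 16.6 kcal/mol, around a median of 14.5 kcal/mol. How far the median of the others carries as an estimate, the members show: left out in turn and given it, they are missed by 1.1 kcal/mol on the mean; for 77% of them it lies within two kcal/mol. The estimate for this reaction is 14.5 kcal/mol: the median of the members beside it. The calculation on this reaction itself puts the barrier at 11.9 kcal/mol. This reaction's barrier falls under the lower end of the span of eight of ten of the card's barriers. Estimate and calculation lie 2.6 kcal/mol apart, the estimate too high; on the mean the card errs by 1.1 kcal/mol, so this miss is the larger. At the saddle point, O8-C1 spans 1.67 Å to 1.78 Å over the card's middle eight tenths, is estimated at 1.75 Å and calculated at 1.68 Å; O6-C1 spans 1.68 Å to 1.80 Å over the card's middle eight tenths, is estimated at 1.76 Å and calculated at 1.68 Å.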